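Bonds to account for in `C1CO[B:2]([CH2:7][CH:1]=[CH2:8])O1.[CH2:5]=[O:3]>>C1CO[B:2]([O:3][CH2:5][CH2:8][CH:1]=[CH2:7])O1`: C8-C5 and B2-O3 are new on the product side, and C7-B2 is gone. The step drawn here, read from left to right, is an allylboration of an aldehyde.

Left side, two molecules. In `[CH2:8]=[CH:1][CH2:7][B:2]1OCCO1`, boron B2 sits in a five-membered ring with two oxygens and two methylene carbons. Its third substituent is an allyl group, attached through the methylene carbon C7; C1 is the middle carbon, carrying one hydrogen, and C8 is the methylene end of the double bond. `[CH2:5]=[O:3]` is formaldehyde: O3 is double-bonded to C5, and C5 otherwise carries two hydrogens.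

Right side, one molecule: `[CH2:7]=[CH:1][CH2:8][CH2:5][O:3][B:2]1OCCO1`. Note which allyl carbon binds C5: it is C8, the end that did not hold boron. C1-C7 rises to a double bond, while C8-C1 and O3-C5 each drop to a single bond. B2 passes from C7 to O3 and now carries three oxygens, the two of the ring plus O3. From O3 the chain runs through C5 and C8, both methylene carbons, to C1 and on to C7, which is now the methylene end of the double bond.

Only the level of the energy changes: the geometries are those of B3LYP-D3(BJ)/def2-SVP; all energies are electronic energies in the gas phase; each reaction energy is taken between the separate, relaxed molecules of the two sides. This step's reaction energy is -50.0 kcal/mol at M06-2X/def2-TZVP and -46.6 kcal/mol at ωB97M-V/def2-TZVP; that is a shift of +3.4 kcal/mol. Over 98 counted steps of this class, the shift has a median of +2.6 kcal/mol, eight of ten from +2.1 kcal/mol to +3.1 kcal/mol; this step is among those counted and lies over that span. On a further step of the class, add 2.6 kcal/mol to the value at M06-2X/def2-TZVP, and the result estimates its reaction energy at ωB97M-V/def2-TZVP, usually to within 0.5 kcal/mol (how far the span above reaches from its median); that margin is on the change of level alone. Applied to this step, the rule turns -50.0 kcal/mol into -47.4 kcal/mol (plus 2.6 kcal/mol); the calculation at ωB97M-V/def2-TZVP has -46.6 kcal/mol; the difference, 0.8 kcal/mol, is outside the margin.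

How often such an estimate holds was counted on some computed cases of the class; for further cases it may hold less often.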